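Look at `C[C:7](C)([C:3]#[CH:9])[O:1][S@@:6](=O)c1cc(F)cc(F)c1>>C[C:7](C)=[C:3]=[CH:9][S:6](=O)(c1cc(F)cc(F)c1)=[O:1]` and ask which bonds have to be made and broken: C9-S6 has to form, and C7-O1 has to break. The step drawn here, read from left to right, is a [2,3] rearrangement of a propargyl sulfinate to an allenyl sulfone. What do you have on the left? You have the propargyl sulfinate. Its sulfur, S6, carries a doubly bonded oxygen, the singly bonded O1 and a phenyl ring with two fluorine atoms, both meta to S6, and it is drawn with a defined configuration. What is O1 joined to? It is joined to C7, which bears two methyl groups and the alkyne carbon C3. C3 is triply bonded to C9, and C9 is the alkyne end, with one hydrogen. And on the right? You have the allenyl sulfone, in which S6 carries two doubly bonded oxygens, and the drawing gives S6 no configuration. Which other bonds change in the drawing? O1-S6 rises to a double bond, C3-C7 rises to a double bond, and C9-C3 is drawn triple on the left and double on the right. C3 is now the middle carbon of the allene, with C7 and its two methyl groups at one end and C9 at the other. How many atoms make up the reacting ring? At the saddle point the reacting atoms form a ring of five atoms: C7, O1, S6, C9 and C3.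

Barriers are heights above the reactant at its lowest located minimum; barriers are told in electronic energy, at B3LYP-D3(BJ)/def2-SVP; every structure stays as optimised in the gas phase; a solvent model changes the energy alone. This step's barrier stands at 29.9 kcal/mol in the gas phase and at 28.2 kcal/mol in a conductor-like polarizable continuum model of acetonitrile: the change of medium shifts the barrier by -1.7 kcal/mol. With 85 steps of this class counted, the shifts centre on a median of -1.9 kcal/mol, with eight of ten inside -3.0 kcal/mol to -1.3 kcal/mol; this step, itself not counted, lies within that span. For a further step that belongs to this class, take 1.9 kcal/mol off the value in the gas phase, and the result estimates that step's barrier in the conductor-like model of acetonitrile, plus or minus 1.1 kcal/mol, the farthest that the span runs from its median; the margin tells how well the one medium's barrier can stand in for the other's, nothing on the continuum model's accuracy; with 1.1 kcal/mol of margin on 1.9 kcal/mol, eight cases of ten share the sign of the shift, while its size runs from -3.0 kcal/mol to -1.3 kcal/mol: which way is settled, how far is not. Taking this step as the case, 29.9 kcal/mol less 1.9 kcal/mol is 28.0 kcal/mol, while the conductor-like model of acetonitrile gives 28.2 kcal/mol; the two lie 0.2 kcal/mol apart, inside the margin; without the 1.9 kcal/mol of the rule the gap is 1.7 kcal/mol.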